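Look at what sits on the reacting atoms before anything else. In `O=C1CC[N+:4](=[CH2:1])[N-:6]1` the carbon C1 is a bare methylene, double-bonded to the positively charged ring nitrogen N4. Next to N4 in the same five-membered ring sits N6, which carries the negative charge and is joined directly to the ring carbonyl carbon. The two ends that must react, C1 and N6, are one atom apart, with N4 between them. The partner `C[C:3]#[C:9]Br` is a short alkyne with two substituents: a methyl group on C3 and a bromine on C9. Neither alkyne carbon carries a hydrogen.

Any joining of these two molecules puts one new bond on C1 and one on N6, and the alkyne can come in two ways round. One way, `O=C1CC[N+:4](=[CH2:1])[N-:6]1.C[C:3]#[C:9]Br>>C[C:3]1=[C:9](Br)[CH2:1][N:4]2CCC(=O)[N:6]21`, forms C1-C9 and N6-C3 and gives `C[C:3]1=[C:9](Br)[CH2:1][N:4]2CCC(=O)[N:6]12`, with the bromine-bearing carbon attached to carbon C1. That is the bromo-bearing carbon at carbon path. The other way, `O=C1CC[N+:4](=[CH2:1])[N-:6]1.C[C:3]#[C:9]Br>>C[C:3]1=[C:9](Br)[N:6]2C(=O)CC[N:4]2[CH2:1]1`, forms C1-C3 and N6-C9 and gives `C[C:3]1=[C:9](Br)[N:6]2C(=O)CC[N:4]2[CH2:1]1`, with the bromine-bearing carbon attached to nitrogen N6. That is the bromo-bearing carbon at nitrogen path. On both routes C1-N4 drops to a single bond, and the triple bond of the alkyne ends up as a ring double bond.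

From the structures alone, one would expect C1 to be the electrophilic end of the pair and N6 to be the nucleophilic end. The forecaster reasoned that the bromine would leave C3 as the better acceptor and that the methyl group would make C9 the better donor. It reasoned that N6 should then bond to C3 and that C1 should bond to C9. The forecaster thought that C1 could sit next to the large bromine and that N6 would accept the methyl-bearing carbon at a lesser cost. The forecaster expected that the bromo-bearing carbon at carbon path would have the lower barrier. It reasoned that the alkyne would be only mildly polarised and that the two barriers would stay close.

The level is ωB97M-V/def2-TZVP//B3LYP-D3(BJ)/def2-SVP in the gas phase, the energies are given in electronic energy and a barrier is counted from the separated molecules, unless something else is named. As to the ordering of the two barriers, the blind forecast that the bromo-bearing carbon at carbon path would have the lower barrier holds: the barrier in electronic energy above the separated molecules at ωB97M-V/def2-TZVP//B3LYP-D3(BJ)/def2-SVP in the gas phase on the bromo-bearing carbon at carbon path, 8.6 kcal/mol, is lower than that on the bromo-bearing carbon at nitrogen path, 12.6 kcal/mol. The blind forecast of 2.0 kcal/mol for the gap by which the bromo-bearing carbon at carbon path would lie below the other, both barriers taken in electronic energy above the separated molecules at ωB97M-V/def2-TZVP//B3LYP-D3(BJ)/def2-SVP in the gas phase, came out 2.0 kcal/mol too small, which counts as a hit.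

Now for the structures behind those barriers: how far have the new bonds got at each saddle point? Bond orders are Wiberg bond orders in the IAO basis, at B3LYP-D3(BJ)/def2-SVP. Following the alkyne in as the calculation does, the optimised structure has C1-C9 at 2.18 Å and N6-C3 at 2.44 Å at the transition state of the bromo-bearing carbon at carbon path. C1-C9 stands at 32% of its change in bond order, and N6-C3 stands at 18% of its change in bond order. The rival saddle point has C1-C3 at 2.22 Å and N6-C9 at 2.37 Å at the transition state of the bromo-bearing carbon at nitrogen path. C1-C3 stands at 31% of its change in bond order, and N6-C9 stands at 20% of its change in bond order. Placed on the reaction path, the transition state is early in both paths.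

Back to the choice between the two orientations of the alkyne. Set side by side, the barrier in electronic energy above the separated molecules at ωB97M-V/def2-TZVP//B3LYP-D3(BJ)/def2-SVP in the gas phase of the bromo-bearing carbon at carbon path lies 4.0 kcal/mol below that of the bromo-bearing carbon at nitrogen path. On these numbers, the bromo-bearing carbon at carbon path is favoured over the bromo-bearing carbon at nitrogen path, of the paths computed.

Two further comparisons remain for anyone weighing the pair of products drawn above. At the product end, the reaction energy in electronic energy between the separate, relaxed molecules of the two sides at ωB97M-V/def2-TZVP//B3LYP-D3(BJ)/def2-SVP in the gas phase on the bromo-bearing carbon at carbon path, -64.7 kcal/mol, is lower than that on the bromo-bearing carbon at nitrogen path, -59.4 kcal/mol. A second look at the barriers comes from the calculation used for the geometries: the barrier in electronic energy above the separated molecules at B3LYP-D3(BJ)/def2-SVP in the gas phase on the bromo-bearing carbon at nitrogen path, 8.1 kcal/mol, is higher than that on the bromo-bearing carbon at carbon path, 3.8 kcal/mol.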